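The bonds to make and break in `C[C:8](=O)[O:5]/[CH:2]=[CH:3]\[CH:4]=[N:1]\c1cccc([N+](=O)[O-])c1>>C[C:8](=O)[N:1](c1cccc([N+](=O)[O-])c1)/[CH:4]=[CH:3]\[CH:2]=[O:5]` are N1-C8, which forms, and O5-C8, which breaks. As drawn, from left to right, this step is a 1,5-shift of an acyl group from oxygen to nitrogen.

The reactant is open-chain in its reacting part: an acetate ester whose single-bonded ester oxygen, O5, stands on the alkene carbon C2. C2 is joined by a double bond to C3, and C3 by a single bond to C4, the carbon of an imine whose nitrogen is N1. As drawn, O5 and C4 stand cis across the double bond between C2 and C3. N1 has two neighbours in the reactant: C4, through its double bond, and a carbon of a benzene ring, which carries a nitro group meta to N1. C8 is the carbonyl carbon of the acetyl group, and its partners beside O5 are a methyl group and the carbonyl oxygen. C2, C3 and C4 each carry one hydrogen.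

The product is an amide. C8, with its methyl group and carbonyl oxygen, is bonded to N1, whose three neighbours are C8, C4 and the ring carbon. O5 has C2 as its one neighbour. C2-O5 rises to a double bond, and C2 is the carbon of an aldehyde. C3-C2 drops to a single bond. C4-C3 rises to a double bond, and N1-C4 drops to a single bond. As drawn, N1 and C2 stand cis across the double bond between C3 and C4.

Electronic energies in the gas phase are used throughout; both levels are run on one set of geometries, from B3LYP-D3(BJ)/def2-SVP; reaction energies are differences between the reactant and the product, each at its lowest located minimum. This step's reaction energy reads -2.3 kcal/mol at B3LYP-D3(BJ)/def2-SVP and -1.1 kcal/mol at ωB97M-V/def2-TZVP: the reaction energy shifts by +1.2 kcal/mol. For this class (156 counted steps), the shift has a median of +2.6 kcal/mol, eight of ten from +0.7 kcal/mol to +3.4 kcal/mol; this step is among those counted and lies inside that span. On a further step of the class, add 2.6 kcal/mol to its reaction energy at B3LYP-D3(BJ)/def2-SVP to estimate the one at ωB97M-V/def2-TZVP, with a margin of 1.9 kcal/mol (how far that span reaches from its median); that margin is on the change of level alone; in this class the margin exceeds half of the median shift (1.9 kcal/mol against 2.6 kcal/mol): eight of ten counted steps shift the same way, by anything from +0.7 kcal/mol to +3.4 kcal/mol, so the rule gives the direction rather than the size. On this step: -2.3 kcal/mol plus 2.6 kcal/mol gives 0.3 kcal/mol; at ωB97M-V/def2-TZVP the calculation gives -1.1 kcal/mol; the two values lie 1.4 kcal/mol apart, inside the margin; taken over unchanged, the value at B3LYP-D3(BJ)/def2-SVP would lie 1.2 kcal/mol from the one at ωB97M-V/def2-TZVP: closer than the rule's estimate.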